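`O=[c:6]1[o:4][c:3](-c2ccccc2)[n:7][n:1]1-c1ccc(Cl)cc1`

What is the barrier of this step, and how does its value change with the kind of energy quoted? A chlorophenyl group sits on N1, a phenyl group sits on C3, and C6 carries a carbonyl oxygen. O4 bridges C3 and C6, and N7 bridges C3 and N1. The central ring has five members. The reaction is `O=[c:6]1[o:4][c:3](-c2ccccc2)[n:7][n:1]1-c1ccc(Cl)cc1>>O=[C:6]=[O:4].Clc1ccc([N-:1][N+:7]#[C:3]c2ccccc2)cc1`. The bonds that break are C3-O4 and N1-C6. C6 leaves with O4 and the carbonyl oxygen as carbon dioxide, while C3, N7 and N1 stay with the two aryl groups. As drawn, from left to right, this step is a loss of carbon dioxide from a 1,3,4-oxadiazol-2(3H)-one to a nitrile imine.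

The forecaster reasoned that the ring would be stable and that opening it would cost two sigma bonds. It reasoned that carbon dioxide and one new pi interaction in the nitrile imine would repay only part of that cost. The forecaster expected a nitrile imine to be a high-energy dipole, so that the electronic energy should rise even with carbon dioxide as the leaving fragment. It expected the phenyl group and the chlorophenyl group to conjugate with the dipole and to ease both the saddle point and the product only modestly. The forecaster expected this kind of extrusion to need strong heating.

Energies are given in electronic energy at ωB97M-V/def2-TZVP//B3LYP-D3(BJ)/def2-SVP in the gas phase, unless something else is named, and a barrier is counted from the reactant at its lowest located minimum. The calculation finds a 60.1 kcal/mol barrier in electronic energy above the reactant at its lowest located minimum at ωB97M-V/def2-TZVP//B3LYP-D3(BJ)/def2-SVP in the gas phase. The blind forecast of 38.0 kcal/mol for the barrier in electronic energy above the reactant at its lowest located minimum at ωB97M-V/def2-TZVP//B3LYP-D3(BJ)/def2-SVP in the gas phase lies 22.1 kcal/mol under the calculated value.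

Zero-point energy comes next, with a 56.8 kcal/mol barrier in electronic energy with zero-point energy above the reactant at its lowest located minimum at ωB97M-V/def2-TZVP//B3LYP-D3(BJ)/def2-SVP in the gas phase. Enthalpy gives a 57.6 kcal/mol barrier in enthalpy above the reactant at its lowest located minimum at ωB97M-V/def2-TZVP//B3LYP-D3(BJ)/def2-SVP in the gas phase. The free energy of activation is the difference in Gibbs free energy between the transition state and the reactant, the quantity that enters a rate expression. The harmonic treatment gives a 54.9 kcal/mol barrier in free energy (harmonic, 1 atm) above the reactant at its lowest located minimum at ωB97M-V/def2-TZVP//B3LYP-D3(BJ)/def2-SVP in the gas phase. Treating the low modes separately gives a 55.6 kcal/mol barrier in free energy (low modes after Grimme, 1 atm) above the reactant at its lowest located minimum at ωB97M-V/def2-TZVP//B3LYP-D3(BJ)/def2-SVP in the gas phase. The other standard state gives a 54.9 kcal/mol barrier in free energy (harmonic, 1 M) above the reactant at its lowest located minimum at ωB97M-V/def2-TZVP//B3LYP-D3(BJ)/def2-SVP in the gas phase, and with the low modes treated separately a 55.6 kcal/mol barrier in free energy (low modes after Grimme, 1 M) above the reactant at its lowest located minimum at ωB97M-V/def2-TZVP//B3LYP-D3(BJ)/def2-SVP in the gas phase.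

Where the step leads comes last. The path has a reaction energy of 36.5 kcal/mol in electronic energy between the minima at the two ends of the path at B3LYP-D3(BJ)/def2-SVP in the gas phase. It also has a reaction energy of 43.3 kcal/mol in electronic energy between the minima at the two ends of the path at ωB97M-V/def2-TZVP//B3LYP-D3(BJ)/def2-SVP in the gas phase. The products show a reaction energy of 48.4 kcal/mol in electronic energy between the separate, relaxed molecules of the two sides at ωB97M-V/def2-TZVP//B3LYP-D3(BJ)/def2-SVP in the gas phase. The blind forecast of 24.0 kcal/mol for the reaction energy in electronic energy between the separate, relaxed molecules of the two sides at ωB97M-V/def2-TZVP//B3LYP-D3(BJ)/def2-SVP in the gas phase lies 24.4 kcal/mol under the calculated value.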